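`C[N-:7][N+:9]#[C:6]C(F)(F)F.CCCC[C:1]#[CH:4]`

Read off the drawing: a trifluoromethyl group sits on C6 and a methyl group on N7, at the two ends of the chain in `C[N-:7][N+:9]#[C:6]C(F)(F)F`. That molecule is a three-atom chain, N7 to N9 to C6, with a formal minus on N7, a formal plus on N9 and a triple bond from N9 to C6. Its partner, `CCCC[C:1]#[CH:4]`, is a six-carbon chain with the triple bond at its very end: C4 carries one hydrogen and C1 carries a butyl chain. Each end of the three-atom chain has to reach one carbon of that triple bond. The pairing as drawn: C6-C1 forms, joining the carbon with the trifluoromethyl group to the carbon with the butyl chain, and N7-C4 forms, joining the methylated nitrogen to the carbon with the hydrogen. C6-N9 drops to a double bond. C1-C4 drops to a double bond. What comes out is `CCCC[c:1]1[c:6](C(F)(F)F)[n:9][n:7](C)[cH:4]1`, a ring of five atoms with no formal charges, where the butyl chain and the trifluoromethyl group are neighbours, and so are the hydrogen and the methyl group.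

A card (the numbers of one class's reactions, counted together) of this reaction's class rests on 33 reactions that we have computed ourselves; each is, as drawn, a 1,3-dipolar cycloaddition of a nitrile imine to an alkyne; all of them pair a nitrile imine with a terminal alkyne; for each the path counted is the one that bonds the substituted carbon of the alkyne to the carbon end of the dipole; each holds 10 to 15 non-hydrogen atoms in all. A barrier counts from the separated molecules; all energies are electronic, at ωB97M-V/def2-TZVP//B3LYP-D3(BJ)/def2-SVP in the gas phase. Half of the card's barriers lie under 5.5 kcal/mol, half over it; the middle eight tenths reach from 1.5 kcal/mol to 9.4 kcal/mol. Tried on its own members, each left out in turn, the median of the others misses the calculated barrier by 2.3 kcal/mol on the mean; 52% of these estimates lie within two kcal/mol. For this reaction, left out of the count, the card says 5.4 kcal/mol. Computed, this reaction's barrier comes to 8.9 kcal/mol. Held against the range that eight in ten of the card's barriers fill, this barrier lies inside it. The estimate missed by 3.5 kcal/mol, too low; that is larger than the card's mean error of 2.3 kcal/mol. At the saddle point, C6-C1 spans 2.32 Å to 2.47 Å over the card's middle eight tenths, is estimated at 2.36 Å and calculated at 2.34 Å; N7-C4 spans 2.28 Å to 2.45 Å over the card's middle eight tenths, is estimated at 2.37 Å and calculated at 2.45 Å.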